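The starting molecule `O=C1C[C@@]2(C[C@@H:6]3[C:4](=O)[O:1][C@H:3]2[CH:5]=[CH:8]3)C(=O)O1` holds a six-membered carbon ring bridged by a lactone. The bridge runs from C6 through the carbonyl carbon C4 and the ring oxygen O1 to C3. Between the two bridgeheads, on the other side, lies the drawn double bond C8-C5, with C8 joined to C6 and C5 joined to C3. C3 also sits next to the spiro carbon, which carries a five-membered cyclic anhydride; C6 is linked to that spiro carbon through a methylene group.

What must happen for the bridge to leave? The products are `O=[C:4]=[O:1]` and the cyclohexadiene `O=C1C[C@]2([CH:3]=[CH:5][CH:8]=[CH:6]C2)C(=O)O1`. C6-C4 breaks and C3-O1 breaks. O1-C4 rises to a double bond in the departing three-atom molecule. In the ring that stays, C6-C8 rises to a double bond, C5-C3 rises to a double bond, and C8-C5 drops to a single bond. The anhydride ring appears unchanged on both sides of the arrow.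

At which level were the structures found? The saddle point and the minima on both sides were optimised at B3LYP-D3(BJ)/def2-SVP in the gas phase, and every other level is a single point on those structures. For what comes next, barriers are counted from the reactant at its lowest located minimum; unless something else is named they are given in electronic energy, in the gas phase, at B3LYP-D3(BJ)/def2-SVP.

How much does the barrier move when the level changes, and in which direction? The dispersion term is taken away to begin with, the basis set being kept: in electronic energy in the gas phase, the change from B3LYP-D3(BJ)/def2-SVP to B3LYP/def2-SVP//B3LYP-D3(BJ)/def2-SVP moves the barrier, counted from the reactant at its lowest located minimum, by 0.2 kcal/mol, which counts as about the same.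

What does the triple-zeta basis set do when the dispersion term is kept? The calculation finds that in electronic energy in the gas phase, the change from B3LYP-D3(BJ)/def2-SVP to B3LYP-D3(BJ)/def2-TZVP//B3LYP-D3(BJ)/def2-SVP lowers the barrier, counted from the reactant at its lowest located minimum, by 2.6 kcal/mol.

What happens on going to the two remaining levels? The calculation finds that in electronic energy in the gas phase, the change from B3LYP-D3(BJ)/def2-SVP to M06-2X/6-31G(d)//B3LYP-D3(BJ)/def2-SVP raises the barrier, counted from the reactant at its lowest located minimum, by 9.5 kcal/mol. The calculation also finds that in electronic energy in the gas phase, the change from B3LYP-D3(BJ)/def2-SVP to M06-2X/6-311+G(d,p)//B3LYP-D3(BJ)/def2-SVP raises the barrier, counted from the reactant at its lowest located minimum, by 7.1 kcal/mol.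

How high, then, does the saddle point stand at each of these levels? The geometry's own level gives a barrier of 32.5 kcal/mol in electronic energy above the reactant at its lowest located minimum at B3LYP-D3(BJ)/def2-SVP in the gas phase. Next the calculation gives a barrier of 32.7 kcal/mol in electronic energy above the reactant at its lowest located minimum at B3LYP/def2-SVP//B3LYP-D3(BJ)/def2-SVP in the gas phase. Then comes a barrier of 29.8 kcal/mol in electronic energy above the reactant at its lowest located minimum at B3LYP-D3(BJ)/def2-TZVP//B3LYP-D3(BJ)/def2-SVP in the gas phase. The remaining pair of levels begins with a barrier of 42.0 kcal/mol in electronic energy above the reactant at its lowest located minimum at M06-2X/6-31G(d)//B3LYP-D3(BJ)/def2-SVP in the gas phase. It closes with a barrier of 39.6 kcal/mol in electronic energy above the reactant at its lowest located minimum at M06-2X/6-311+G(d,p)//B3LYP-D3(BJ)/def2-SVP in the gas phase.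

Where do the products lie relative to the starting lactone? The geometry's own level gives a reaction energy in electronic energy between the separate, relaxed molecules of the two sides at B3LYP-D3(BJ)/def2-SVP in the gas phase that comes to -4.2 kcal/mol. Next the calculation gives a reaction energy in electronic energy between the separate, relaxed molecules of the two sides at B3LYP/def2-SVP//B3LYP-D3(BJ)/def2-SVP in the gas phase that comes to -10.4 kcal/mol. Then comes a reaction energy in electronic energy between the separate, relaxed molecules of the two sides at B3LYP-D3(BJ)/def2-TZVP//B3LYP-D3(BJ)/def2-SVP in the gas phase that comes to -11.0 kcal/mol. The other pair of levels opens with a reaction energy in electronic energy between the separate, relaxed molecules of the two sides at M06-2X/6-31G(d)//B3LYP-D3(BJ)/def2-SVP in the gas phase that comes to 2.3 kcal/mol. The calculation ends the series with a reaction energy in electronic energy between the separate, relaxed molecules of the two sides at M06-2X/6-311+G(d,p)//B3LYP-D3(BJ)/def2-SVP in the gas phase that comes to -3.6 kcal/mol.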